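Look at the two molecules as drawn before you think of any energy. The first is the azide `N#CC[N:8]=[N+:5]=[N-:3]`. Its three nitrogens stand in a row: N8, then N5 with the formal positive charge, then the terminal N3 with the formal negative charge. What sits on N8? A methylene group, and behind that a cyano group. The second molecule is the alkene `CC(C)(C)[CH:7]=[CH2:9]`. Here C7 bears a tert-butyl group and one hydrogen, while C9 is a plain methylene end.

Now read the product, `CC(C)(C)[C@H:7]1[N:8](CC#N)[N:5]=[N:3][CH2:9]1`. Which bonds are new? N8-C7 forms, and N3-C9 forms. That puts the substituted nitrogen next to the substituted carbon, and the terminal nitrogen on the methylene end. The alkene bond C7-C9 drops to a single bond, and so does N8-N5, while N5 and N3 stay joined by a double bond and the formal charges are gone. The product is a ring of five atoms, with the tert-butyl group and the cyanomethyl group on neighbouring ring atoms. At the saddle point the reacting atoms N8, N5, N3, C9 and C7 also form a ring of five atoms.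

The saddle point and the minima on both sides were optimised at B3LYP-D3(BJ)/def2-SVP in the gas phase, and every other level is a single point on those geometries. So here are your questions. How high is the barrier at the geometry's own level? What do the other three levels make of the same structures? And how large is each shift?

You need a convention before any number: barriers are counted from the separated molecules; unless something else is named they are given in electronic energy, in the gas phase, at B3LYP-D3(BJ)/def2-SVP. For the cycloaddition, the barrier in electronic energy above the separated molecules in the gas phase, always with the saddle point and the minima on both sides as optimised at B3LYP-D3(BJ)/def2-SVP, comes to 11.1 kcal/mol at B3LYP-D3(BJ)/def2-SVP, 19.6 kcal/mol at B3LYP/def2-SVP, 20.3 kcal/mol at M06-2X/def2-TZVP and 14.6 kcal/mol at PBE0-D3(BJ)/def2-TZVP.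

What about the energy of the whole step? The geometry's own level yields a reaction energy of -32.1 kcal/mol in electronic energy between the separate, relaxed molecules of the two sides at B3LYP-D3(BJ)/def2-SVP in the gas phase. Next in the row stands a reaction energy of -23.6 kcal/mol in electronic energy between the separate, relaxed molecules of the two sides at B3LYP/def2-SVP//B3LYP-D3(BJ)/def2-SVP in the gas phase. With the third level you get a reaction energy of -31.3 kcal/mol in electronic energy between the separate, relaxed molecules of the two sides at M06-2X/def2-TZVP//B3LYP-D3(BJ)/def2-SVP in the gas phase. The fourth returns a reaction energy of -34.6 kcal/mol in electronic energy between the separate, relaxed molecules of the two sides at PBE0-D3(BJ)/def2-TZVP//B3LYP-D3(BJ)/def2-SVP in the gas phase.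

Now take the shifts of the barrier, level by level in the same order. To begin, in electronic energy in the gas phase, the change from B3LYP-D3(BJ)/def2-SVP to B3LYP/def2-SVP//B3LYP-D3(BJ)/def2-SVP raises the barrier, counted from the separated molecules, by 8.5 kcal/mol. Then, in electronic energy in the gas phase, the change from B3LYP-D3(BJ)/def2-SVP to M06-2X/def2-TZVP//B3LYP-D3(BJ)/def2-SVP raises the barrier, counted from the separated molecules, by 9.2 kcal/mol. Finally, in electronic energy in the gas phase, the change from B3LYP-D3(BJ)/def2-SVP to PBE0-D3(BJ)/def2-TZVP//B3LYP-D3(BJ)/def2-SVP raises the barrier, counted from the separated molecules, by 3.5 kcal/mol.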